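The first thing I read in any reaction is what sits on the reacting atoms, so here it is as drawn: `[CH:5]#[N+:3][NH-:9].C[C:6]#[C:2]c1cccc(F)c1>>C[c:6]1[cH:5][n:3][nH:9][c:2]1-c1cccc(F)c1`. The small partner `[CH:5]#[N+:3][NH-:9]` is a chain of three heavy atoms. C5 at one end carries a hydrogen, N9 at the other end carries a hydrogen and the formal negative charge, and N3 in the middle carries the formal positive charge. In `C[C:6]#[C:2]c1cccc(F)c1` the triple bond runs between C6 and C2. C6 bears a methyl group, and C2 bears the meta-fluorophenyl ring. The new bonds are C5-C6 and N9-C2, and they close the five-membered ring of `C[c:6]1[cH:5][n:3][nH:9][c:2]1-c1cccc(F)c1`, with the methyl group on C6 and the aryl ring on C2.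

The step drawn here, read from left to right, is a 1,3-dipolar cycloaddition of a nitrile imine to an alkyne.

Working from the structures alone, the forecaster reasoned that an alkyne with a group on both ends would have a moderately higher barrier than a terminal one. It expected the fluorinated aryl group to give a slight acceleration. The forecaster judged the nitrile imine to be a high-energy, reactive dipole and the cycloaddition to be early. For the overall step, the forecaster reasoned that trading two pi bonds for two sigma bonds and making an aromatic ring from a linear dipole should run downhill. It expected lost conjugation between the alkyne and the aryl ring to temper that slightly.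

Now for the height of the climb. Energies are given in electronic energy at ωB97M-V/def2-TZVP//B3LYP-D3(BJ)/def2-SVP in the gas phase and a barrier is counted from the separated molecules, unless something else is named. The calculation arrives at an 11.1 kcal/mol barrier in electronic energy above the separated molecules at ωB97M-V/def2-TZVP//B3LYP-D3(BJ)/def2-SVP in the gas phase. The blind forecast of 14.0 kcal/mol for the barrier in electronic energy above the separated molecules at ωB97M-V/def2-TZVP//B3LYP-D3(BJ)/def2-SVP in the gas phase lies 2.9 kcal/mol over the calculated value.

Two partners can also meet before they react, and that gives a second place to start counting. From there the climb comes out as a 15.1 kcal/mol barrier in electronic energy above the complex of the two partners at ωB97M-V/def2-TZVP//B3LYP-D3(BJ)/def2-SVP in the gas phase. The two starting points can be compared at the level used for the geometries too. Counted from the complex of the two partners the barrier in electronic energy at B3LYP-D3(BJ)/def2-SVP in the gas phase is 6.2 kcal/mol higher than counted from the separated molecules. The depth of the complex is no sharp number here: in a double-zeta basis close partners borrow each other's basis functions, and that lowers both the complex and the transition state by a few kcal/mol against the separated molecules.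

Next, keep the geometries and change the method. With the saddle point and the minima on both sides kept as optimised at B3LYP-D3(BJ)/def2-SVP, the barrier in electronic energy above the separated molecules in the gas phase comes to 8.0 kcal/mol at B3LYP-D3(BJ)/def2-SVP, 6.8 kcal/mol at B3LYP-D3(BJ)/6-31G(d), 9.4 kcal/mol at M06-2X/6-31G(d), 13.3 kcal/mol at ωB97X-D/def2-TZVP and 11.1 kcal/mol at ωB97M-V/def2-TZVP. Taken one at a time against the geometry's own level, going from B3LYP-D3(BJ)/def2-SVP to B3LYP-D3(BJ)/6-31G(d)//B3LYP-D3(BJ)/def2-SVP, in electronic energy in the gas phase, lowers the barrier, counted from the separated molecules, by 1.2 kcal/mol. In the next case, going from B3LYP-D3(BJ)/def2-SVP to M06-2X/6-31G(d)//B3LYP-D3(BJ)/def2-SVP, in electronic energy in the gas phase, raises the barrier, counted from the separated molecules, by 1.4 kcal/mol. Then, going from B3LYP-D3(BJ)/def2-SVP to ωB97X-D/def2-TZVP//B3LYP-D3(BJ)/def2-SVP, in electronic energy in the gas phase, raises the barrier, counted from the separated molecules, by 5.3 kcal/mol.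

Last comes the medium, which a chemist picks when setting up the reaction. With the first solvent, the barrier, counted from the separated molecules, rises by 2.4 kcal/mol on the way from the gas phase into a conductor-like polarizable continuum model of acetonitrile, at B3LYP-D3(BJ)/def2-SVP, in electronic energy, and the barrier, counted from the separated molecules, rises by 1.7 kcal/mol on the way from the gas phase into the SMD (solvation model based on density) continuum model of acetonitrile, at B3LYP-D3(BJ)/def2-SVP, in electronic energy. With the second solvent, the barrier, counted from the separated molecules, rises by 1.4 kcal/mol on the way from the gas phase into a conductor-like polarizable continuum model of toluene, at B3LYP-D3(BJ)/def2-SVP, in electronic energy, and the barrier, counted from the separated molecules, moves by 0.9 kcal/mol on the way from the gas phase into the SMD (solvation model based on density) continuum model of toluene, at B3LYP-D3(BJ)/def2-SVP, in electronic energy: the two values count as about the same.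

Where does the step lead? The calculation reports a -100.1 kcal/mol reaction energy in electronic energy between the minima at the two ends of the path at B3LYP-D3(BJ)/def2-SVP in the gas phase. The same minima give a -104.0 kcal/mol reaction energy in electronic energy between the minima at the two ends of the path at ωB97M-V/def2-TZVP//B3LYP-D3(BJ)/def2-SVP in the gas phase. The separate molecules give a -107.9 kcal/mol reaction energy in electronic energy between the separate, relaxed molecules of the two sides at ωB97M-V/def2-TZVP//B3LYP-D3(BJ)/def2-SVP in the gas phase. The blind forecast of -74.0 kcal/mol for the reaction energy in electronic energy between the separate, relaxed molecules of the two sides at ωB97M-V/def2-TZVP//B3LYP-D3(BJ)/def2-SVP in the gas phase lies 33.9 kcal/mol over the calculated value.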